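Which bonds change in the step `C/[N:6]=[CH:7]/[CH:3]=[C:9](/C1CCC1)[CH3:8]>>C[NH:6]/[CH:7]=[CH:3]\[C:9](C1CCC1)=[CH2:8]`, and what barrier does it have?

H8-N6 has to be made and H8-C8 has to be broken. As drawn, from left to right, this step is a [1,5] sigmatropic shift of hydrogen from a methyl group, cis to the imine carbon and facing the lone pair of nitrogen, to the nitrogen of a 1-azadiene, giving a dienamine. The reactant `C/[N:6]=[CH:7]/[CH:3]=[C:9](\[CH3:8])C1CCC1` is an imine in which N6 is double-bonded to C7, C7 is single-bonded to C3, and C3 is double-bonded to C9. C8, C9, C3, C7 and N6 form one unbranched chain, with C8 and N6 at its ends. N6 carries a methyl group, and C7 and C3 each bear one hydrogen. C9 bears C8 and a cyclobutyl ring of four carbons, joined through one ring carbon. C8 is the methyl carbon that reacts, and H8 is one of its three hydrogens. Along the chain, C8-C9 rises to a double bond and C3-C7 rises to a double bond, while C9-C3 drops to a single bond and C7-N6 drops to a single bond. In the product `[CH2:8]=[C:9](/[CH:3]=[CH:7]\[NH:6]C)C1CCC1`, N6 bears the former H8 beside its methyl group and C7, and C8 is now a methylene end with two hydrogens.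

Barriers from the reactant at its lowest located minimum, in electronic energy, in the gas phase, on geometries optimised at B3LYP-D3(BJ)/def2-SVP. At B3LYP-D3(BJ)/def2-SVP this step's barrier is 25.8 kcal/mol, at ωB97M-V/def2-TZVP 29.3 kcal/mol: a move by +3.5 kcal/mol. Computed alike, 193 steps of its class show a median move of +4.1 kcal/mol; eight of ten moves range from +3.4 kcal/mol to +4.7 kcal/mol: this step lies inside that span. The barrier at ωB97M-V/def2-TZVP of a next step computed alike is estimated by its barrier at B3LYP-D3(BJ)/def2-SVP with the class's median added, give or take 0.7 kcal/mol: for eight of ten or more of the counted steps the allowance was enough. Taken as it is, this step's barrier at B3LYP-D3(BJ)/def2-SVP misses the one at ωB97M-V/def2-TZVP by 3.5 kcal/mol; the class's median added gives a sum of 29.9 kcal/mol, 0.6 kcal/mol away: within the allowance. This step is one of the 193 steps counted.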